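What could the forecaster see, and what not? It had the drawn structures and the list of bonds that change, and it had no energy and no distance. The reaction as drawn is `CC(C)(C)[C:7]1=[CH:9][CH2:6][C:8](=O)[O:5][CH2:3]1>>CC(C)(C)[C:7]([CH:9]=[CH2:6])=[CH2:3].O=[C:8]=[O:5]`. As drawn, from left to right, this step is a retro-hetero-Diels-Alder loss of carbon dioxide from a 3,6-dihydro-2-pyranone to a diene. Reading the left side, one finds a six-membered ring made of C7, C9, C6, C8, O5 and C3. C7 carries the tert-butyl group and a ring double bond to C9, and C8 is the carbonyl carbon of the lactone. Reading the right side, one sees that C3-O5 and C6-C8 break and that C8 leaves with its two oxygens as carbon dioxide. C7-C3 and C6-C9 each rise to a double bond, O5-C8 rises to a double bond, and C9-C7 drops to a single bond.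

What has to be known before any number can be guessed? The forecaster reasoned that two single bonds must be stretched before the new double bonds and the strong bonds of carbon dioxide form. It reasoned that the gain from making carbon dioxide would arrive only past the transition state. The forecaster expected the barrier to carry the cost of that stretching. It expected the tert-butyl group on C7 to help slightly by relaxing in the diene. Which of the two breaking bonds should stretch further? The forecaster judged C3-O5 to be a polar ester bond. It expected that cleavage to be assisted by the allylic character developing at C3. The forecaster expected the nonpolar C6-C8 bond beside the carbonyl to lag and to be the longer of the two. Both bonds should be substantially broken at the transition state, and that should place this point centrally on the path, neither early nor late.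

Each of these claims can be tested, beginning with the carbon-carbon bond. The optimised path begins with C6-C8 measuring 1.52 Å at the reactant end of the path and arrives at C6-C8 measuring 1.77 Å at the transition state. The forecast of 2.25 Å for C6-C8 came out 0.48 Å too long.

The same test goes to the carbon-oxygen bond. Here the calculation has C3-O5 measuring 1.43 Å at the reactant end of the path, and then C3-O5 measuring 2.17 Å at the transition state. For this ring bond, the forecast of 2.05 Å for C3-O5 came out 0.12 Å too short, which counts as a hit.

A distance tells where the atoms are, and a sceptic also wants to know how much bonding remains. The bond orders are of Wiberg's kind, in the IAO basis and the charges are IAO charges, at B3LYP-D3(BJ)/def2-SVP. The bond order of C3-O5 at the transition state, 0.29, is smaller than that of C6-C8, 0.61. C6-C8 has covered 36% of the way to its product bond order at the transition state, and C3-O5 has covered 69% of the way to its product bond order. What of the bonds on the other side of the ledger? The computed structure carries a bond order of 1.31 for C6-C9, a bond order of 1.47 for C7-C3 and a bond order of 1.51 for O5-C8. Beside these stands a bond order of 1.39 for C9-C7.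

Where on the path does all of this stand? The two breaking bonds have made 53% of their change in bond order on average. The calculation adds a synchronicity of 0.69 at the transition state. As to position along the path, the blind forecast that the transition state would be central holds: the transition state is central. Along the path the bonds change in one stage, and along the path C6-C8 lags behind C3-O5.

One question remains open, and it is the price of the step. Unless something else is named, an energy here is an electronic energy at ωB97M-V/def2-TZVP on geometries from B3LYP-D3(BJ)/def2-SVP in the gas phase, and a barrier is counted from the minimum at the reactant end of the path. The two ends of the path are separated by a 2.7 kcal/mol reaction energy in electronic energy between the minima at the two ends of the path at ωB97M-V/def2-TZVP//B3LYP-D3(BJ)/def2-SVP in the gas phase. For the climb itself, the calculation arrives at a barrier in electronic energy above the minimum at the reactant end of the path at ωB97M-V/def2-TZVP//B3LYP-D3(BJ)/def2-SVP in the gas phase that comes to 46.9 kcal/mol. The blind forecast of 40.0 kcal/mol for the barrier in electronic energy above the minimum at the reactant end of the path at ωB97M-V/def2-TZVP//B3LYP-D3(BJ)/def2-SVP in the gas phase came out 6.9 kcal/mol too low.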